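Look at the two partners as drawn. In `O=C1CC[N+:2](=[CH2:7])[N-:9]1` the methylene C7 is double-bonded to the positively charged ring nitrogen N2, and the negatively charged N9 sits next to the ring carbonyl. In `Clc1ccccc1C[C:6]#[CH:3]` the terminal C3 carries a hydrogen, and the internal C6 carries a methylene bearing a chlorinated benzene ring. The whole step is drawn as `O=C1CC[N+:2](=[CH2:7])[N-:9]1.Clc1ccccc1C[C:6]#[CH:3]>>O=C1CC[N:2]2[CH2:7][C:6](Cc3ccccc3Cl)=[CH:3][N:9]12`. C7-C6 forms and N9-C3 forms, C7-N2 drops to a single bond, and C6-C3 ends as a double bond. The product has a new five-membered ring fused to the old one at the two nitrogens.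

As drawn, from left to right, this step is a 1,3-dipolar cycloaddition of an azomethine imine to an alkyne.

The forecaster reasoned that the carbonyl next to N9 would spread the negative charge and raise the barrier. The forecaster thought the dipole still fairly reactive. It expected little electronic help from the aryl ring, which could not conjugate with the triple bond. The forecaster expected a strongly downhill step, because two sigma bonds would replace two pi bonds and the charge separation of the dipole would be quenched.

Now for the calculation. Unless something else is named, an energy here is an electronic energy at ωB97M-V/def2-TZVP on geometries from B3LYP-D3(BJ)/def2-SVP in the gas phase and a barrier is counted from the separated molecules. The climb to the saddle point comes out as a barrier of 9.9 kcal/mol at ωB97M-V/def2-TZVP//B3LYP-D3(BJ)/def2-SVP in the gas phase, in electronic energy, above the separated molecules. The blind forecast of 16.0 kcal/mol for the barrier in electronic energy above the separated molecules at ωB97M-V/def2-TZVP//B3LYP-D3(BJ)/def2-SVP in the gas phase was 6.1 kcal/mol too high.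

That figure is a bare electronic energy, and a chemist at the bench thinks in other kinds of energy. Zero-point energy is the energy of vibration that a molecule keeps even in its lowest state. With it included, the climb stands at a barrier of 11.4 kcal/mol at ωB97M-V/def2-TZVP//B3LYP-D3(BJ)/def2-SVP in the gas phase, in electronic energy with zero-point energy, above the separated molecules. The enthalpy figure is a barrier of 10.9 kcal/mol at ωB97M-V/def2-TZVP//B3LYP-D3(BJ)/def2-SVP in the gas phase, in enthalpy, above the separated molecules. Free energy comes next, as a barrier of 24.8 kcal/mol at ωB97M-V/def2-TZVP//B3LYP-D3(BJ)/def2-SVP in the gas phase, in free energy (harmonic, 1 atm), above the separated molecules. Going from electronic energy to free energy (harmonic, 1 atm) at B3LYP-D3(BJ)/def2-SVP in the gas phase raises the barrier, counted from the separated molecules, by 14.9 kcal/mol. Treating the low modes separately gives a barrier of 25.7 kcal/mol at ωB97M-V/def2-TZVP//B3LYP-D3(BJ)/def2-SVP in the gas phase, in free energy (low modes after Grimme, 1 atm), above the separated molecules. The standard state is the remaining choice, and the harmonic treatment then reaches a barrier of 22.9 kcal/mol at ωB97M-V/def2-TZVP//B3LYP-D3(BJ)/def2-SVP in the gas phase, in free energy (harmonic, 1 M), above the separated molecules. The low-mode treatment reaches a barrier of 23.8 kcal/mol at ωB97M-V/def2-TZVP//B3LYP-D3(BJ)/def2-SVP in the gas phase, in free energy (low modes after Grimme, 1 M), above the separated molecules.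

The functional and basis set are a separate choice. One set of structures, the saddle point and the minima on both sides as optimised at B3LYP-D3(BJ)/def2-SVP, gives a barrier in electronic energy above the separated molecules in the gas phase of 4.9 kcal/mol at B3LYP-D3(BJ)/def2-SVP, 14.9 kcal/mol at B3LYP/6-31G(d), 7.9 kcal/mol at PBE0-D3(BJ)/def2-TZVP, 7.1 kcal/mol at ωB97X-D/def2-SVP and 9.9 kcal/mol at ωB97M-V/def2-TZVP. Each can be set against the method that produced the geometries. Here with B3LYP-D3(BJ)/def2-SVP as the reference, B3LYP/6-31G(d)//B3LYP-D3(BJ)/def2-SVP gives a barrier, counted from the separated molecules, that is 10.0 kcal/mol higher, in electronic energy in the gas phase. Then with B3LYP-D3(BJ)/def2-SVP as the reference, PBE0-D3(BJ)/def2-TZVP//B3LYP-D3(BJ)/def2-SVP gives a barrier, counted from the separated molecules, that is 3.0 kcal/mol higher, in electronic energy in the gas phase. Then with B3LYP-D3(BJ)/def2-SVP as the reference, ωB97X-D/def2-SVP//B3LYP-D3(BJ)/def2-SVP gives a barrier, counted from the separated molecules, that is 2.2 kcal/mol higher, in electronic energy in the gas phase.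

Continuum solvent models come last. The barrier, counted from the separated molecules, rises by 5.9 kcal/mol on the way from the gas phase into a conductor-like polarizable continuum model of acetonitrile, at B3LYP-D3(BJ)/def2-SVP, in electronic energy, and the barrier, counted from the separated molecules, rises by 5.6 kcal/mol on the way from the gas phase into the SMD (solvation model based on density) continuum model of acetonitrile, at B3LYP-D3(BJ)/def2-SVP, in electronic energy. For the other solvent, the barrier, counted from the separated molecules, rises by 3.1 kcal/mol on the way from the gas phase into a conductor-like polarizable continuum model of toluene, at B3LYP-D3(BJ)/def2-SVP, in electronic energy, and the barrier, counted from the separated molecules, rises by 2.9 kcal/mol on the way from the gas phase into the SMD (solvation model based on density) continuum model of toluene, at B3LYP-D3(BJ)/def2-SVP, in electronic energy.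

Where does the step lead? The path closes with a reaction energy of -50.6 kcal/mol at ωB97M-V/def2-TZVP//B3LYP-D3(BJ)/def2-SVP in the gas phase, in electronic energy, between the minima at the two ends of the path. The same path also gives a reaction energy of -51.5 kcal/mol at B3LYP-D3(BJ)/def2-SVP in the gas phase, in electronic energy, between the minima at the two ends of the path. The calculation finds a reaction energy of -58.9 kcal/mol at ωB97M-V/def2-TZVP//B3LYP-D3(BJ)/def2-SVP in the gas phase, in electronic energy, between the separate, relaxed molecules of the two sides. The blind forecast of -52.0 kcal/mol for the reaction energy in electronic energy between the separate, relaxed molecules of the two sides at ωB97M-V/def2-TZVP//B3LYP-D3(BJ)/def2-SVP in the gas phase was 6.9 kcal/mol too high.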